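In `c1(ncc[c:5]c1N(C(=O)Nc1ccc(OC(F)(F)F)cc1)C[CH:2]=[CH2:7])Oc1cccc2CN(CCC(C)(C)C)CCc21>>c1cnc(Oc2cccc3CN(CCC(C)(C)C)CCc23)c2[c:5]1[C@H:2]([CH2:7])CN2C(Nc1ccc(OC(F)(F)F)cc1)=O`, C5 is the pyridine ring carbon that bears the unpaired electron. Its neighbour in that ring carries a urea nitrogen, and this nitrogen holds the allyl group through a methylene, with C2 as the inner alkene carbon and C7 as the terminal one. The next ring carbon along carries the aryloxy group and is bonded to the ring nitrogen. The other urea nitrogen bears a phenyl ring with a trifluoromethoxy group. C2 has one hydrogen, and C7 has two.

As drawn, the step is a five-membered ring closure by an aryl radical on an allyl group. Read from the drawing, C2-C5 forms and C7-C2 becomes single. The new ring holds C5, its neighbouring ring carbon, the urea nitrogen, the methylene and C2. In the product, C7 stands outside that ring as a methylene with the unpaired electron.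

How long is C2-C5 at the saddle point, and how much has C7-C2 stretched there? The calculation places C2-C5 at 2.27 Å in the transition structure beside C7-C2 at 1.35 Å at the saddle. For the alkene bond of the reactant, the computed geometry shows C7-C2 of length 1.32 Å at the reactant end of the path. The product geometry shows C2-C5 measuring 1.51 Å at the path's product end and C7-C2 at 1.48 Å at the path's product end.

How large is the barrier, and where does the step finish? For what comes next, gas-phase electronic energy is meant, counted from the path's first minimum. OrbMol v2 (a neural network potential) yielded both energies and geometries. For this ring closure the computation finds a 3.9 kcal/mol barrier. The step comes out with a -31.1 kcal/mol reaction energy, from start to end of the path. The path started from one initial conformer. The potential was built to copy ωB97M-V/def2-TZVPD.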